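`CC(=O)O/[CH:8]=[CH:9]/[CH:4]=[CH2:2].c1ccc([CH:1]=[S:7])cc1>>CC(=O)O[C@@H:8]1[CH:9]=[CH:4][CH2:2][C@H:1](c2ccccc2)[S:7]1`

`CC(=O)O/[CH:8]=[CH:9]/[CH:4]=[CH2:2].C1CC1[CH:1]=[S:7]>>CC(=O)O[C@@H:8]1[CH:9]=[CH:4][CH2:2][C@H:1](C2CC2)[S:7]1`

Each of the two reactions drawn here, read from left to right, is a hetero-Diels-Alder reaction of a diene with a thiocarbonyl compound.

The single change between the two structures is the group on C1: a phenyl ring in the phenyl member, a cyclopropyl ring in the cyclopropyl member. The diene is the same molecule in both reactions: a chain of four carbons, C8, C9, C4 and C2, with double bonds between C8 and C9 and between C4 and C2. C2 is a methylene end, and C8 carries an acetate ester attached through its oxygen. The partner is a thiocarbonyl compound with a double bond between C1 and S7; besides the varied group, C1 carries one hydrogen. In each reaction, C2-C1 forms and C8-S7 forms, joining the methylene end of the diene to the carbon of the partner and the ester-bearing end to its sulfur. C1-S7 drops to a single bond, C9-C8 drops to a single bond, C2-C4 drops to a single bond, and C4-C9 rises to a double bond. The varied group sits directly on C1, an atom that gains a new bond. Each product is a six-membered ring of one sulfur and five carbons, running S7, C1, C2, C4, C9, C8, with a double bond between C4 and C9. In that ring, S7 stands between C1, bearing the phenyl or cyclopropyl group, and C8, bearing the acetate ester.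

No structure is optimised anew for either level: the geometries are those of B3LYP-D3(BJ)/def2-SVP; no lower barrier is named where the two lie within 1.0 kcal/mol; the two barriers have the same kind of zero: the separated molecules; the kind of energy and the medium stay the same throughout: electronic energy, in the gas phase.

At B3LYP-D3(BJ)/def2-SVP, the phenyl member has a barrier of 3.6 kcal/mol and the cyclopropyl member one of 5.6 kcal/mol; between the two lies a gap of 2.0 kcal/mol, the phenyl member being the lower.

The phenyl member comes to a barrier of 6.7 kcal/mol at B3LYP-D3(BJ)/def2-TZVP, the cyclopropyl member to one of 8.9 kcal/mol; the phenyl member's is the lower by 2.2 kcal/mol.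

Between B3LYP-D3(BJ)/def2-SVP and B3LYP-D3(BJ)/def2-TZVP the two barriers move by +3.1 kcal/mol (the phenyl member) and +3.3 kcal/mol (the cyclopropyl member): the gap (the cyclopropyl member's barrier less the phenyl member's) goes from +2.0 kcal/mol to +2.2 kcal/mol and so moves by 0.2 kcal/mol.

Taking the counted pairs of the class together, 80 pairs of 107 reactions, a barrier's move has a median size of 3.5 kcal/mol, a gap's move one of 0.2 kcal/mol, and eight of ten gaps move by no more than 0.5 kcal/mol; of the 57 pairs with a called gap at B3LYP-D3(BJ)/def2-SVP the order is the same at B3LYP-D3(BJ)/def2-TZVP for 56, the other way round for none and too close to call for 1; this pair is among those counted.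

For a further pair of this class, the gap at B3LYP-D3(BJ)/def2-TZVP is estimated as the gap at B3LYP-D3(BJ)/def2-SVP, plus or minus 0.5 kcal/mol in eight cases of ten; a barrier by itself moves by 3.5 kcal/mol in the median, at least twice as far as a gap (0.2 kcal/mol); the 0.5 kcal/mol comes from the spread of the gaps' moves and says nothing of the error of either level.

With 0.2 kcal/mol, the move of this pair's gap lies within the allowance of 0.5 kcal/mol; and the order stands: the lower barrier is the phenyl member's at B3LYP-D3(BJ)/def2-SVP and at B3LYP-D3(BJ)/def2-TZVP.

How often such an estimate holds was counted on some computed cases of the class; for further cases it may hold less often.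

Each member's transition state is the endo one; the exo paths are not compared here.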